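From `COC(=O)[N-:5]/[N+:7](C)=[N:8]/C.COC(=O)[CH:1]=[CH2:6]>>COC(=O)[N:5]1[N:7](C)[N:8](C)[C@H:1](C(=O)OC)[CH2:6]1`, which bonds have to be made, which have to go, and what stands on each side?

Two bonds have to be made, N8-C1 and N5-C6, and as drawn no pair of bonded atoms comes apart. The step drawn here, read from left to right, is a 1,3-dipolar cycloaddition of an azimine to an alkene. N8-N7 drops to a single bond, and C1-C6 drops to a single bond.

Take the left side molecule by molecule. One of them, `C/[N:8]=[N+:7](\C)[N-:5]C(=O)OC`, is the azimine, an open chain of three nitrogens. N5, at one end, carries the formal negative charge and a methoxycarbonyl group. N7, in the middle, carries the formal positive charge and a methyl group. N8, at the other end, carries a methyl group and is double-bonded to N7.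

The other molecule, `[CH2:6]=[CH:1]C(=O)OC`, is methyl acrylate. C1 bears one hydrogen and a methoxycarbonyl group, C6 is the methylene end, and a double bond joins these two carbons.

The right side is a single molecule, `COC(=O)[C@@H:1]1[CH2:6][N:5](C(=O)OC)[N:7](C)[N:8]1C`, a saturated five-membered ring of three nitrogens and two carbons, with both formal charges gone. Its new bonds join N8, with its methyl group, to the ester-bearing C1, and N5, with its methoxycarbonyl group, to the methylene carbon C6. C1 is a stereocentre in this ring, drawn with one configuration.

The energies are electronic, in the gas phase; reaction energies are differences between the separate, relaxed molecules of the two sides; the two levels differ in how the energy is computed, not in the structures: the geometries are those of B3LYP-D3(BJ)/def2-SVP. At M06-2X/def2-TZVP this step's reaction energy is -41.9 kcal/mol; at ωB97M-V/def2-TZVP it is -43.7 kcal/mol, a shift of -1.8 kcal/mol. In this class, with 232 steps counted, the shift has its median at -2.1 kcal/mol; -2.6 kcal/mol to -1.2 kcal/mol holds eight of ten; among those counted, this step lies inside that span. As to a further step of the class, the class's rule gives that step's reaction energy at ωB97M-V/def2-TZVP as the one at M06-2X/def2-TZVP less 2.1 kcal/mol, with a margin of 0.9 kcal/mol, as far as that span reaches from the median; what the margin covers is the shift's spread among the counted steps, not the error of either level. Worked on this step, -41.9 kcal/mol less 2.1 kcal/mol makes -44.0 kcal/mol, where ωB97M-V/def2-TZVP gives -43.7 kcal/mol, 0.3 kcal/mol away, inside the margin.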